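`Fc1ccccc1[C:7]#[N+:5][S-:3].CO[CH:1]=[CH2:8]`

A fluorophenyl group sits on C7 and a methoxy group on C1 in the reaction `Fc1ccccc1[C:7]#[N+:5][S-:3].CO[CH:1]=[CH2:8]>>CO[C@@H:1]1[C:7](c2ccccc2F)=[N:5][S:3][CH2:8]1`. As drawn, from left to right, this step is a 1,3-dipolar cycloaddition of a nitrile sulfide to an alkene. The nitrile sulfide `Fc1ccccc1[C:7]#[N+:5][S-:3]` holds a chain of three atoms: C7, N5 and S3. C7 is joined to N5 by a triple bond, N5 is joined to S3 by a single bond, and the formal charges are drawn as plus on N5 and minus on S3. C7 has one further substituent, the aromatic ring, whose fluorine stands on the ring carbon next to the one that bears C7. S3 carries no substituent beyond N5. The alkene `[CH2:8]=[CH:1]OC` has two carbons, C1 and C8, joined by a double bond. C1 bears the methoxy group, attached through its oxygen, and one hydrogen; C8 is a methylene end with two hydrogens. The reacting ends are C7 and S3 in the nitrile sulfide, and C1 and C8 in the alkene. Two bonds form in this step: C7-C1 joins the carbon of the nitrile sulfide to the methoxy-bearing carbon of the alkene, and S3-C8 joins the sulfur to the methylene end. C7-N5 drops to a double bond, and C1-C8 drops to a single bond. The product `CO[C@H:1]1[CH2:8][S:3][N:5]=[C:7]1c1ccccc1F` is drawn with formal charges on none of its atoms. New in it is a five-membered ring of one sulfur, one nitrogen and three carbons, in which C7 bears the fluorophenyl group, S3 links N5 to C8, C8 bears two hydrogens, and C1 is a stereocentre, drawn as a single configuration, with its methoxy group and one hydrogen. In this class two molecules meet at the saddle point; level, geometries and harmonic frequencies: B3LYP-D3(BJ)/def2-SVP; ideal gases, 298.15 K, 1 atm each; barriers count from the separated molecules. From electronic to Gibbs free energy a barrier adds three changes: zero-point energy, thermal enthalpy, and entropy times minus the temperature. A correction of +13.5 kcal/mol leads from 8.3 kcal/mol in electronic energy to 21.8 kcal/mol in free energy. Two molecules become one unit at the saddle point, so free motion turns into vibration: the entropy term alone comes to +13.2 kcal/mol. Over 491 counted reactions of the class: a median of +13.3 kcal/mol, +12.2 kcal/mol to +14.8 kcal/mol for four in five; here it lies inside that range. Adding 13.3 kcal/mol to the electronic barrier of each of these reactions gave the one in free energy to within 1.5 kcal/mol in at least four cases in five: the margin to keep. Here: 21.6 kcal/mol by the sum, 21.8 kcal/mol by the calculation: 0.2 kcal/mol apart, inside the margin.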